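An isopropyl group sits directly on one reacting carbon and a methyl carbonate unit lies one methylene away from another in `CC(C)[CH:6]=[C:3]=O.COC(=O)OC[CH:4]=[O:2]>>COC(=O)OC[C@@H:4]1[C@H:6](C(C)C)[C:3](=O)[O:2]1`. The step drawn here, read from left to right, is a [2+2] cycloaddition of a ketene with a carbonyl compound to a beta-lactone.

The ketene, `CC(C)[CH:6]=[C:3]=O`, is monosubstituted. Its C6 carries one hydrogen and the isopropyl group, attached through that group's branching carbon, and C6 is joined by a double bond to C3. C3 carries no hydrogen. Its other neighbour is the unlabelled terminal oxygen, held by a second double bond, so C3 is the central carbon of two cumulated double bonds. The aldehyde, `COC(=O)OC[CH:4]=[O:2]`, has its reacting pair in C4 and O2, joined by a double bond. C4 carries one hydrogen and a methylene group, and O2 bears nothing further. That methylene is attached through an oxygen to the carbonyl carbon of the methyl carbonate, which takes no part in the bonds that change.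

Two bonds form. C6-C4 joins the substituted ketene carbon to the aldehyde carbon, and C3-O2 joins the central ketene carbon to the aldehyde oxygen. C6-C3 drops to a single bond, and C4-O2 drops to a single bond. C3 keeps its double bond to the terminal oxygen. New in `COC(=O)OC[C@@H:4]1[C@H:6](C(C)C)[C:3](=O)[O:2]1` is a four-membered ring of C3, C6, C4 and O2, in which C6 now bears the isopropyl group and one hydrogen, C4 bears the methylene arm and one hydrogen, and both are drawn as stereocentres.

Both barriers are electronic energies in the gas phase, counted from the separated molecules, on geometries from B3LYP-D3(BJ)/def2-SVP. +3.2 kcal/mol: by so much this step's barrier moves from B3LYP-D3(BJ)/def2-SVP, 18.0 kcal/mol, to B3LYP-D3(BJ)/def2-TZVP, 21.2 kcal/mol. The class's own record, 357 steps computed alike: a median move of +3.0 kcal/mol, eight of ten from +2.2 kcal/mol to +4.1 kcal/mol: this step lies inside that span. The barrier at B3LYP-D3(BJ)/def2-SVP with the class's median added came within 1.1 kcal/mol of the barrier at B3LYP-D3(BJ)/def2-TZVP in eight of ten or more of these steps: allow for as much on a next step of the class. For this step too the sum came within the allowance: 21.0 kcal/mol, 0.2 kcal/mol from its barrier at B3LYP-D3(BJ)/def2-TZVP.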